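`[Au+:7]<-1(<-[C:1](C)#[C:5]1c1ccc(F)c(C(NNc2cc(Cl)cc(Cl)c2)=[O:4])c1[NH2:3])<-[P:2](c1c(cccc1)-c1ccccc1)(C(C)(C)C)C(C)(C)C`

On both sides of the step, phosphorus P2 stays on gold Au7, and the benzene ring keeps its fluorine, its amino nitrogen N3 and its carbonyl arm, which ends in a hydrazide bearing a dichlorophenyl ring. The step reads `[Au+:7]<-1(<-[C:1](C)#[C:5]1c1ccc(F)c(C(NNc2cc(Cl)cc(Cl)c2)=[O:4])c1[NH2:3])<-[P:2](c1c(cccc1)-c1ccccc1)(C(C)(C)C)C(C)(C)C>>[Au:7]([C:5]1c2c([NH2+:3][C:1]=1C)c(C(=[O:4])NNc1cc(cc(Cl)c1)Cl)c(F)cc2)<-[P:2](C(C)(C)C)(c1ccccc1-c1ccccc1)C(C)(C)C`. The step is the attack of an ortho heteroatom on an aryl alkyne bound to gold. The ligands on Au7 at the start include a biphenylyl di-tert-butylphosphine. The other partner on Au7 is the alkyne, held side-on through C1 and C5; C1 carries a methyl group, and C5 carries the benzene ring. Both geometries and energies were computed with OrbMol v2, which is a neural network potential. N3 sits on the ring carbon between the one bearing C5 and the one bearing the carbonyl arm, and it carries H3 on both sides, while O4 is the carbonyl oxygen. In the drawing C1-N3 forms while Au7-C1 breaks. At the end, Au7 holds C5 and P2, and C1, C5, N3 and two carbons of the benzene ring make up a new five-membered ring. The drawing writes the positive charge on Au7 at the start and on N3 at the end. The complex is a cation with one charge, treated without a counterion.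

The drawing leaves several questions open. How far has the gold moved from C1 by the top of the barrier, and does it settle onto C5? Au7-C1 is 2.28 Å in the first minimum, 2.72 Å at the saddle point and 3.06 Å in the second minimum. At the saddle point Au7-C5 stands at 2.11 Å; it is 2.31 Å in the first minimum and 2.06 Å in the second minimum. How far has N3 still to travel to C1 at that point? C1-N3 passes from 2.26 Å in the transition state to 1.51 Å in the second minimum. Does the C5-C1 unit stretch early or late? C5-C1 is 1.23 Å in the first minimum, 1.26 Å at the saddle and 1.34 Å in the second minimum. How does the geometry at C5 and at the metal respond? The angle Au7-C5-C1 reads 105° at the transition state, against 73° in the first minimum and 127° in the second minimum. The angle P2-Au7-C5 is 177° at the transition state and 178° in the second minimum. Does the Au7-P2 bond take part? In the first minimum Au7-P2 is 2.32 Å, at the transition state 2.32 Å, in the second minimum 2.33 Å. Do H3 and O4 stay in contact as N3 attacks? The distance H3···O4 is 1.8 Å in the first minimum, 2.1 Å in the transition state and 2.2 Å in the second minimum.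

The energies come last. OrbMol v2 imitates ωB97M-V/def2-TZVPD; a small network taught at this level on like steps corrected the electronic energies. The electronic energies hold no zero-point energy. The scale is gas-phase electronic energy, from the starting form, where nothing else is named. The path from the first minimum crosses a 16.2 kcal/mol barrier in electronic energy. The path was traced from a single initial conformer. The profile also holds a return barrier of 23.5 kcal/mol in electronic energy. The end lies 7.3 kcal/mol below the start in electronic energy. The thermal terms stem from the uncorrected potential. This step carries an activation barrier of 16.9 kcal/mol in free energy (298 K, one atmosphere, low modes after Grimme), and the free energy of the step at 298 K comes to -3.3 kcal/mol.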